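The question is which bonds change in `F[C:9](=[CH2:3])[CH:7]=[O:5].C1CO[CH:2]=[CH:4]C1>>F[C:9]1=[CH:7][O:5][C@@H:2]2OCCC[C@@H:4]2[CH2:3]1` and how high the barrier of this step stands. As drawn, from left to right, this step is a hetero-Diels-Alder reaction of a heterodiene with an alkene. In the heterodiene `[CH2:3]=[C:9](F)[CH:7]=[O:5]`, fluorine sits on C9, the inner carbon that is doubly bonded to the methylene end C3 and singly bonded to C7; C7 is an aldehyde carbon with one hydrogen and a double bond to O5. In the alkene `[CH:4]1=[CH:2]OCCC1`, a ring of six atoms, the double bond C4-C2 lies inside the ring: C2 carries the ring oxygen, C4 a ring methylene group, and each bears one hydrogen. Two bonds form: C3-C4 joins the methylene end to the alkene, and O5-C2 joins the carbonyl oxygen to the carbon that bears the ring oxygen. C4-C2 drops to a single bond, as do C3-C9 and C7-O5, and C9-C7 rises to a double bond. The product holds a new ring of six atoms fused to the old one at C4-C2, with fluorine on a ring double bond and two oxygens on C2. The two barriers told here count from the separated molecules; in this class two molecules meet at the saddle point; all at B3LYP-D3(BJ)/def2-SVP in the gas phase, the geometries and harmonic frequencies too. At absolute zero the vibrations still hold energy, the zero-point energy; its change up to the saddle point corrects the electronic barrier. This step has an electronic barrier of 18.2 kcal/mol; with zero-point energy it stands at 20.0 kcal/mol: a correction of +1.8 kcal/mol. Over 153 counted steps of the class: a median correction of +1.7 kcal/mol, +1.4 kcal/mol to +2.0 kcal/mol for four in five; this step's correction lies inside that range. Adding 1.7 kcal/mol to the electronic barrier of each of these steps gave the one with zero-point energy to within 0.3 kcal/mol in at least four cases in five: the margin to keep. The rule's answer for this step is 19.9 kcal/mol, the calculated barrier 20.0 kcal/mol; they part by 0.1 kcal/mol: inside the margin. With the geometries unchanged, a better level, ωB97M-V/def2-TZVP, gives this step an electronic barrier of 25.4 kcal/mol.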